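Note to self: one reactant, `C=C/C=C\[C@H](C)OC(C)C`, and two products. With labels the start is `CC(C)O[C@@H:9](C)/[CH:2]=[CH:5]\[CH:7]=[CH2:8]`. C9 carries H9, a methyl group and the isopropoxy group, and it is joined to the chain C2, C5, C7, C8, with double bonds C2-C5 and C7-C8 and a methylene end at C8. H9 has to travel from one end of these five carbons to the other: H9-C8 forms and H9-C9 breaks. C9-C2 rises to a double bond, C5-C7 rises to a double bond, C2-C5 drops to a single bond and C7-C8 drops to a single bond. C9 keeps its methyl group and the oxygen and ends up with no hydrogen, and C8 ends up as a methyl group. Written out: `CC(C)O[C@@H:9](C)/[CH:2]=[CH:5]\[CH:7]=[CH2:8]>>CC(C)O/[C:9](C)=[CH:2]\[CH:5]=[CH:7]/[CH3:8]`.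

That list of bonds is the same on both paths, and the fork goes by name. ZZ-alkenes leads to `[CH3:8]/[CH:7]=[CH:5]\[CH:2]=[C:9](\C)OC(C)C`, EZ-alkenes to `[CH3:8]/[CH:7]=[CH:5]\[CH:2]=[C:9](/C)OC(C)C`. The two drawings differ at the C9-C2 double bond alone: in the ZZ-alkenes product the oxygen and C5 stand on the same side of it, in the EZ-alkenes product on opposite sides. C5-C7 is drawn alike in both.

One convention for the notes on bond progress: the bond orders are of Wiberg's kind, in the IAO basis, at B3LYP-D3(BJ)/def2-SVP. Open questions now. Where is H9 at each transition state, and which of H9-C9 and H9-C8 has come further? How high is each barrier? Does anything at the two saddle points tell them apart?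

ZZ-alkenes, with the hydrogen in flight between C9 and C8: H9-C8 at the ZZ-alkenes transition state, 1.46 Å, is longer than H9-C9, 1.42 Å. And the progress of those two bonds? H9-C9 and H9-C8 are about equally far along at the ZZ-alkenes transition state.

Same questions for EZ-alkenes. H9-C8 at the EZ-alkenes transition state, 1.44 Å, and H9-C9, 1.43 Å, are about the same. At the EZ-alkenes transition state, H9-C9 and H9-C8 are about equally far along.

Where along the path do these saddle points stand? The transition state is central in both paths.

Now the energies. The level is ωB97M-V/def2-TZVP//B3LYP-D3(BJ)/def2-SVP in the gas phase and the energies are given in electronic energy, unless something else is named; a barrier is counted from the reactant at its lowest located minimum. Each path has its barrier from the one reactant: the barrier in electronic energy above the reactant at its lowest located minimum at ωB97M-V/def2-TZVP//B3LYP-D3(BJ)/def2-SVP in the gas phase on the ZZ-alkenes path, 37.0 kcal/mol, and that on the EZ-alkenes path, 36.1 kcal/mol, are about the same. Set directly against each other, the barrier in electronic energy above the reactant at its lowest located minimum at ωB97M-V/def2-TZVP//B3LYP-D3(BJ)/def2-SVP in the gas phase of the EZ-alkenes path and that of the ZZ-alkenes path lie 0.9 kcal/mol apart, which counts as about the same. For the verdict, the EZ-alkenes path and the ZZ-alkenes path lie too close to name a winner.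

What about the products against the reactant? The reaction energy in electronic energy between the separate, relaxed molecules of the two sides at ωB97M-V/def2-TZVP//B3LYP-D3(BJ)/def2-SVP in the gas phase on the ZZ-alkenes path, -7.1 kcal/mol, and that on the EZ-alkenes path, -8.0 kcal/mol, are about the same.

What tells the two transition states apart? Going through the measures of the hydrogen transfer, the two paths are about the same in the H9-C8 distance, the H9-C9 distance, the mean share of their change in bond order that the two forming and breaking bonds have made and the synchronicity, all at the transition state. The difference I can still name is the one in the drawings, the arrangement around C9-C2.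

For later reference, the barrier pair once more: the barrier in electronic energy above the reactant at its lowest located minimum at B3LYP-D3(BJ)/def2-SVP in the gas phase on the ZZ-alkenes path, 32.6 kcal/mol, and that on the EZ-alkenes path, 31.8 kcal/mol, are about the same.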